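`CC[C:6]1=[CH:1][CH:8]=[CH:7]C1.N#C/[CH:5]=[CH:2]\C#N`

Student: How far does the barrier of this cycloaddition differ from one level of theory to the next?

Tutor: Start with the ring in which the bonds change. At the saddle point the reacting atoms C6, C1, C8, C7, C2 and C5 form a ring of six, and the arrangement is exo. The diene `CC[C:6]1=[CH:1][CH:8]=[CH:7]C1` brings C6, C1, C8 and C7; the ethyl group stands on C6. The alkene `N#C/[CH:5]=[CH:2]\C#N` brings C5 and C2, each of which bears a cyano group. Two new bonds close the ring: C6-C5 forms and C7-C2 forms. Inside the diene, C6-C1 drops to a single bond and C8-C7 drops to a single bond, while C1-C8 rises to a double bond. In the alkene, C5-C2 drops to a single bond. What comes out is the bicyclic product `CC[C@]12C=C[C@H](C1)[C@H](C#N)[C@@H]2C#N`.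

Now the convention for the energies: the level is B3LYP-D3(BJ)/def2-SVP in the gas phase and the energies are given in electronic energy, unless something else is named; a barrier is counted from the separated molecules. The saddle point and the minima were optimised there, and every other level is a single point on those structures. What does a change of basis set do to the barrier, and what does a change to another functional do?

Take the shifts one after another, beginning with the other basis set under the same functional: set against B3LYP-D3(BJ)/def2-SVP, B3LYP-D3(BJ)/6-31G(d)//B3LYP-D3(BJ)/def2-SVP lowers the barrier, counted from the separated molecules, by 1.2 kcal/mol, both in electronic energy in the gas phase. Next comes the second functional with that basis set: set against B3LYP-D3(BJ)/def2-SVP, M06-2X/6-31G(d)//B3LYP-D3(BJ)/def2-SVP raises the barrier, counted from the separated molecules, by 1.1 kcal/mol, both in electronic energy in the gas phase. With its other basis set, set against B3LYP-D3(BJ)/def2-SVP, M06-2X/def2-TZVP//B3LYP-D3(BJ)/def2-SVP raises the barrier, counted from the separated molecules, by 4.5 kcal/mol, both in electronic energy in the gas phase. For the third functional, set against B3LYP-D3(BJ)/def2-SVP, PBE0-D3(BJ)/def2-SVP//B3LYP-D3(BJ)/def2-SVP lowers the barrier, counted from the separated molecules, by 3.0 kcal/mol, both in electronic energy in the gas phase.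

How high, then, is the barrier itself at each of these levels? In the same order, with the saddle point and the minima on both sides kept as optimised at B3LYP-D3(BJ)/def2-SVP, the barrier in electronic energy above the separated molecules in the gas phase comes to 4.2 kcal/mol at B3LYP-D3(BJ)/def2-SVP, 2.9 kcal/mol at B3LYP-D3(BJ)/6-31G(d), 5.3 kcal/mol at M06-2X/6-31G(d), 8.6 kcal/mol at M06-2X/def2-TZVP and 1.2 kcal/mol at PBE0-D3(BJ)/def2-SVP.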